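`CC(=O)OC[C:2]1=[CH:9][CH:1]=[CH:6][CH2:3][S:4](=O)(=O)[CH2:5]1`

Two bonds have to break, C3-S4 and C5-S4, and no new pair of atoms gets joined: `CC(=O)OC[C:2]1=[CH:9][CH:1]=[CH:6][CH2:3][S:4](=O)(=O)[CH2:5]1>>CC(=O)OC[C:2](/[CH:9]=[CH:1]\[CH:6]=[CH2:3])=[CH2:5].O=[S:4]=O`. As drawn, from left to right, this step is a cheletropic loss of sulfur dioxide from a 2,7-dihydrothiepine 1,1-dioxide to a hexa-1,3,5-triene whose middle double bond is cis along the chain. The reactant is a seven-membered ring running C2, C9, C1, C6, C3, S4, C5 and back to C2. S4 carries two oxo oxygens and sits between two methylene carbons, C3 and C5. The ring's two double bonds are C9-C2 and C6-C1, linked through the single bond C1-C9. C9, C1 and C6 each bear one hydrogen. C2 bears no hydrogen; it carries an acetoxymethyl group, the ring's one carbon substituent. With C3-S4 and C5-S4 broken, S4 leaves with both its oxygens as sulfur dioxide. In the open chain, C2-C5, C1-C9 and C3-C6 each rise to a double bond. C6-C1 drops to a single bond, and C9-C2 drops to a single bond. C3 and C5 are now the two methylene ends of the triene, and C2 bears the acetoxymethyl group at the branch point beside C5. Gas phase, electronic energies, barriers from the reactant at its lowest located minimum; the geometries come from B3LYP-D3(BJ)/def2-SVP. At B3LYP-D3(BJ)/def2-SVP this step's barrier is 21.9 kcal/mol, at B3LYP-D3(BJ)/def2-TZVP 26.8 kcal/mol: a move by +4.9 kcal/mol. Among the 109 steps of its class computed alike the median move is +4.9 kcal/mol; between +4.3 kcal/mol and +5.3 kcal/mol lie eight of ten: this step lies inside that span. With the median of the class added, the barrier at B3LYP-D3(BJ)/def2-SVP met the one at B3LYP-D3(BJ)/def2-TZVP within 0.6 kcal/mol in eight of ten or more of the counted steps; the same sum and allowance serve for a next step computed alike. For this step the sum of 21.9 kcal/mol and the median is 26.8 kcal/mol; the barrier at B3LYP-D3(BJ)/def2-TZVP is 26.8 kcal/mol, 0.0 kcal/mol away, within the allowance; without the median the distance is 4.9 kcal/mol. This step belongs to the 109 steps counted. B3LYP-D3(BJ)/def2-TZVP puts this step's barrier too low: on the same geometries ωB97M-V/def2-TZVP gives 39.0 kcal/mol.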